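The forecaster thought at once that this step would be costly. The reactant `[CH3:10][c:7]1[cH:4][o:5][c:9](N)[cH:8]1` is a five-membered ring that holds O5, with an amino group on C9 and a methyl group, C10, on C7. The product `NC(=O)C=C1CC1` is an open amide joined to a three-membered ring through a double bond.

What has to happen can be read from the labelled reaction `N[c:9]1[o:5][cH:4][c:7]([CH3:10])[cH:8]1>>N[C:9](=[O:5])[CH:8]=[C:7]1[CH2:4][CH2:10]1`. C4-O5 breaks and the ring opens. C10-C4 forms and closes the small ring of C4, C7 and C10. H10 leaves the methyl carbon, where C10-H10 breaks, and arrives on C4, where C4-H10 forms. O5 stays on C9 and becomes the oxygen of the amide.

How high would the barrier be? The forecaster reasoned that the furan ring would give up its stabilisation. It reasoned that a bond from hydrogen to the methyl carbon would have to be broken, and mistook that carbon for an unactivated one, though it sits on the furan ring and is heterobenzylic. The new small ring with its exocyclic double bond was expected to add further cost. The carbonyl group and the conjugation with the amino group were thought to be the only compensation, and the forecaster judged that the amino group would help only at the end. A very high barrier was therefore expected.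

What would the transition state look like? The forecaster pictured the hydrogen migrating across the very bond that is being made, with poor orbital alignment. It reasoned that such a transition state would be late. The forming bond between C10 and C4 was expected to be stretched well beyond its final length. The hydrogen was expected to be about midway in its transfer, and the forecaster inferred a length for its new bond to C4 from that.

Now the calculation, beginning with the geometry of the hydrogen transfer. The optimised saddle point has C4-H10 at 1.39 Å at the transition state, and the forecast of 1.40 Å for C4-H10 is 0.01 Å longer than the calculated value and counts as a hit. The bond that H10 is leaving can be set beside it: the same structure shows C10-H10 at 1.25 Å.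

Next the closing of the small ring. Here the saddle point has C10-C4 at 1.87 Å. The forecast of 2.05 Å for C10-C4 is 0.18 Å longer than the calculated value.

The ring-opening bond remains. The path starts with C4-O5 at 1.38 Å at the reactant end of the path and reaches C4-O5 at 2.87 Å at the transition state.

How far has each bond come? A convention is needed here: by bond order is meant the Wiberg bond order in the IAO basis, by charge the IAO charge, at B3LYP-D3(BJ)/def2-SVP. For the ring opening, C4-O5 stands at 96% of its change in bond order at the transition state. For the small ring, C10-C4 stands at 48% of its change in bond order, and C10-H10 stands at 44% of its change in bond order. For the arriving hydrogen, C4-H10 stands at 41% of its change in bond order. As to the sequence, along the path C10-C4 lags behind C4-O5, and along the path C10-C4 and C10-H10 change together. In the calculation the path has a single stage.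

Where on the path does the saddle point stand? The bonds give one figure: on average the four forming and breaking bonds stand at 57% of their change in bond order at the transition state. On the position, the blind forecast that the transition state would be late does not hold: the transition state is central.

The energies come at the end, and they too need their convention: barriers are counted from the minimum at the reactant end of the path; unless something else is named they are given in electronic energy, in the gas phase, at ωB97M-V/def2-TZVP//B3LYP-D3(BJ)/def2-SVP. Between reactant and product the calculation finds a reaction energy of 17.1 kcal/mol in electronic energy between the minima at the two ends of the path at ωB97M-V/def2-TZVP//B3LYP-D3(BJ)/def2-SVP in the gas phase. The climb to the saddle point comes out as a 76.7 kcal/mol barrier in electronic energy above the minimum at the reactant end of the path at ωB97M-V/def2-TZVP//B3LYP-D3(BJ)/def2-SVP in the gas phase. For this number, the blind forecast of 78.0 kcal/mol for the barrier in electronic energy above the minimum at the reactant end of the path at ωB97M-V/def2-TZVP//B3LYP-D3(BJ)/def2-SVP in the gas phase lies 1.3 kcal/mol over the calculated value and counts as a hit.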